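`[CH2:9]=[N+:6]=[N-:8].CSC1=CC(=O)[CH:2]=[CH:7]C1=O`

The ring in which the bonds change has five atoms, C9, N6, N8, C7 and C2, and the step that builds it is drawn as `[CH2:9]=[N+:6]=[N-:8].CSC1=CC(=O)[CH:2]=[CH:7]C1=O>>CSC1=CC(=O)[C@H:2]2[CH2:9][N:6]=[N:8][C@H:7]2C1=O`. As drawn, from left to right, this step is a 1,3-dipolar cycloaddition of a diazo compound to an alkene. Partner A is `[CH2:9]=[N+:6]=[N-:8]`, which bears N6, N8 and C9, and partner B is `CSC1=CC(=O)[CH:2]=[CH:7]C1=O`, which bears C2 and C7.

What can be read from the drawing alone? Two bonds form, C9-C2 and N8-C7. C2-C7 drops to a single bond, and C9-N6 drops to a single bond. C9 is a methylene end, while N8 is the terminal nitrogen. C2 and C7 each stand beside a carbonyl carbon, and the methylthio group sits on the ring carbon beyond the carbonyl beside C7.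

The drawing leaves several questions open. How long are the new bonds at the saddle point? The optimised structure has C9-C2 at 2.13 Å and N8-C7 at 2.39 Å at the transition state. The finished ring has C9-C2 measuring 1.54 Å at the product end of the path and N8-C7 measuring 1.52 Å.

Length is one measure, and a sceptic wants a second. For that purpose, the charges are IAO charges and the bond orders are of Wiberg's kind, in the IAO basis, at B3LYP-D3(BJ)/def2-SVP. How far has each new bond come? C9-C2 has made 40% of its change in bond order at the transition state, and N8-C7 has made 25% of its change in bond order. The bond order of N8-C7 at the transition state, 0.24, is smaller than that of C9-C2, 0.40. Where does that place the saddle point on the path? The saddle point is early. Do the bonds change in one stage or in two? Along the path the bonds change in one stage.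

Which partner gives electrons? Partner A has given up 0.22 e of charge at the transition state, and partner B has taken up 0.22 e of charge at the transition state.

Energies are the next thing to pin down, and unless something else is named, barriers are counted from the separated molecules and given in electronic energy, in the gas phase, at B3LYP-D3(BJ)/def2-TZVP//B3LYP-D3(BJ)/def2-SVP. How high is the climb? The calculation gives a 7.0 kcal/mol barrier at B3LYP-D3(BJ)/def2-TZVP//B3LYP-D3(BJ)/def2-SVP in the gas phase, in electronic energy, above the separated molecules. What does it cost to bend each partner into shape, and what comes back from their contact? The 17.1 kcal/mol of electronic energy to distort partner A, the 7.2 kcal/mol of electronic energy to distort partner B and the electronic interaction energy of -19.3 kcal/mol between them add up to the barrier of 5.0 kcal/mol in electronic energy above the separated molecules at B3LYP-D3(BJ)/def2-SVP in the gas phase. Where does the step end? It ends with a -23.0 kcal/mol reaction energy at B3LYP-D3(BJ)/def2-TZVP//B3LYP-D3(BJ)/def2-SVP in the gas phase, in electronic energy, between the separate, relaxed molecules of the two sides. For steps of this kind the more reliable ωB97M-V/def2-TZVP puts the reaction energy about 11 kcal/mol lower than B3LYP-D3(BJ)/def2-TZVP does, which would make it about -34 kcal/mol for this step.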